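On seeing `C[C@@H]1[C@@H]2C[C@]3([C@H]4C[C@]([C@H]2CC1)([CH:2]=[O:7])[C@]3(C(=O)O)C(=C4)C(C)C)CO.[CH:4](/[N:1]1[C@H]([C:3](=O)[OH:8])CCC1)=[CH:6]\C>>C1[C@]2([C@H:2]([OH:7])[C@@H:6](/[CH:4]=[N+:1]3\CCC[C@H]3[C:3](=O)[O-:8])C)[C@@]3(C(=C[C@H]1[C@@]3(C[C@H]1[C@H](CC[C@H]21)C)CO)C(C)C)C(=O)O`, the forecaster reasoned that C6 should attack the aldehyde carbon C2 while the carboxylic acid should hand H8 to O7. The change drawn is an addition of a proline enamine to an aldehyde. In the substrate, C2 is the aldehyde carbon and O7 is its oxygen. In the propanal proline enamine, C4 and C6 form the carbon-carbon double bond, N1 is the ring nitrogen, and H8 sits on O8 of the carboxylic acid. Two bonds form, C2-C6 and O7-H8, and H8-O8 breaks. C4-C6 becomes single, N1-C4 becomes a double bond and C2-O7 becomes a single bond. In the product, N1 bears the positive formal charge and O8 the negative one.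

In the gas phase the forecaster judged charge separation to be costly. It reasoned that the proton transfer should keep a bare alkoxide from forming. The transition state should therefore lie fairly late, with H8 close to O7. The forecaster expected C2-C6 at that point to be somewhat shorter than in very early additions. H8-O8 should be stretched until H8 would lie near the midpoint between O8 and O7. The forecaster judged the aldehyde on its quaternary carbon to be screened from the methyl-bearing C6. The approach should incur noticeable repulsion. The forecaster expected the electronic part of the barrier to be small. It reasoned that joining two molecules in one tightly ordered cyclic structure at standard pressure should add a large entropic penalty. That penalty and the repulsion should make up the free energy barrier.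

Behind the energies and coordinates stands OrbMol v2, which is a neural network potential. The measure is gas-phase free energy (low modes treated after Grimme, 1 atm and 298 K), from the isolated molecules. This step carries a 29.8 kcal/mol barrier. The blind guess of 20.0 kcal/mol for the barrier lay 9.8 kcal/mol too low. For the two sides, the computation returns a reaction energy of 15.2 kcal/mol, between the separate, relaxed molecules of both sides. The path was traced from a single starting conformer.

GFN2-xTB provided the bond orders, of Wiberg's kind. At the transition state the enamine unit shows a C4-C6 bond order of 1.36 at the saddle point and an N1-C4 bond order of 1.42. The aldehyde group and the carboxyl group show a C2-O7 bond order of 1.43 and an O8-C3 bond order of 1.25. The forming carbon-carbon bond has C2-C6 of length 2.01 Å at the saddle point. The guess of 1.95 Å for C2-C6 turned out 0.06 Å too short. This contact carries a C2-C6 bond order of 0.42, and the product has a C2-C6 distance of 1.57 Å at the path's product end.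

The proton comes next. The new oxygen-hydrogen bond shows an O7-H8 distance of 1.44 Å at the saddle and an O7-H8 bond order of 0.20, against an O7-H8 distance of 0.99 Å at the path's end. The acid's H8-O8 has an H8-O8 separation of 0.98 Å at the reactant end of the path. At the transition state it shows an H8-O8 bond order of 0.64 at the saddle point and an H8-O8 distance of 1.06 Å in the transition structure. The guess of 1.30 Å for H8-O8 turned out 0.24 Å too long. The potential was fitted to ωB97M-V in def2-TZVPD. To match DFT on like steps, the energy of the saddle point was lowered by three tenths of a kcal/mol.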